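`CCCCC[C:3](c1nc2ncccc2o1)=[O:4].[IrH+:1]<-1<-2<-3<-4<-5([N:2](S(=O)(=O)C)CC[NH2:6]5)<-[cH]5[cH]4[cH]1[cH-]2[cH]35`

A five-membered carbon ring held side-on, the hydrogen H1 and the nitrogens N2 and N6 sit next to the metal Ir1 in this step, which joins an iridium hydride complex and a ketone: `CCCCC[C:3](c1nc2ncccc2o1)=[O:4].[IrH+:1]<-1<-2<-3<-4<-5([N:2](S(=O)(=O)C)CC[NH2:6]5)<-[cH]5[cH]4[cH]1[cH-]2[cH]35>>CCCCC[C@H:3](c1nc2ncccc2o1)[OH:4].[Ir+:1]1<-2<-3<-4<-5(<-[cH-]6[cH]5[cH]4[cH]3[cH]62)[NH:6]CC[N:2]1S(C)(=O)=O`. Behind geometries and energies stands OrbMol v2 (a neural network potential). At the start Ir1 holds cyclopentadienyl and a mesylated ethylenediamine. N2 carries the methylsulfonyl group, N6 carries H6 beside a further hydrogen, and a bridge of two carbons joins the nitrogens. The charges drawn on the metal and on its ring cancel, and the complex is neutral. In the partner, C3 bears O4, an unbranched pentyl chain and a fused ring system, in which a five-membered oxazole ring shares an edge with a six-membered pyridine ring. The drawing shows a transfer of two hydrogens, one from iridium and one from nitrogen, to a carbonyl group. As drawn, C3-H1 and O4-H6 form while Ir1-H1 and N6-H6 break. The drawing ends with a secondary alcohol of one stated configuration at C3, and with an amido complex in which the carbon ring stays on Ir1 and N2 and N6 both remain attached to it.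

The drawing leaves several matters open. Do the partners part from each other at either end of the step? At the start and at the end the two drawn molecules make up one complex. Do H1 and H6 travel in unison, and how far has each gone at the top of the barrier? At the saddle point the hydride lies nearer to carbon than to the metal but still bridges both, and the proton is on the move. Ir1-H1 is 1.59 Å in the starting form and 1.93 Å at the top of the barrier, and N6-H6 passes from 1.02 Å in the starting form to 1.20 Å at the top of the barrier. C3-H1 runs from 1.24 Å at the top of the barrier to 1.09 Å in the final form, and at the top of the barrier the angle Ir1-H1-C3 comes to 147°. What becomes of the new link to H6 on oxygen? No length is given for O4-H6 at the transition state, where the method is less sure, and in the final form O4-H6 reads 0.97 Å. How does the carbonyl unit respond as it takes up both hydrogens? O4-C3 runs from 1.21 Å through 1.32 Å at the top of the barrier to 1.41 Å. What happens to the contacts of the metal with its nitrogens as N6 gives up H6? Ir1-N6 is 2.14 Å in the starting form, 2.08 Å at the top of the barrier and 1.93 Å in the final form, and Ir1-N2 comes to 2.07 Å at the top of the barrier, against 2.11 Å in the starting form and 2.01 Å in the final form.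

OrbMol v2 aims to copy ωB97M-V/def2-TZVPD; a small network trained at this level on like steps corrected the electronic energies. What does the passage cost, and where does the final form lie against the start? Gas-phase electronic energy is meant, measured from the starting form. This step has a barrier of 25.5 kcal/mol. The start is one located arrangement of the partners, in one conformer, which need not be the lowest. Counted from the start, the final form is 5.1 kcal/mol higher, and the final form faces a return barrier of 20.4 kcal/mol. Zero-point energy is missing from the electronic energies, while a hydrogen moves in this step.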